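`C[C@@H:8]([CH:2]=O)[NH:1][NH:4]N`

The bonds to make and break, N4-C2, C8-C2, N1-N4 and C8-N1, can all be read off this drawing: `C[C@@H:8]([CH:2]=O)[NH:1][NH:4]N>>[H]/[N:1]=[CH:8]/C.N[NH:4][CH:2]=O`. The steps classed with this one are steps that start from one molecule, taken from a public data set and computed anew; they share one pattern of bonds with it: a carbon-nitrogen bond forms, a carbon-carbon bond breaks, a nitrogen-nitrogen bond breaks and a carbon-nitrogen single bond becomes a double bond. The class takes in which changing bonds share an atom and leaves out all else in a structure; in size the members go up to 9 non-hydrogen atoms. The starting material is one open-chain molecule. C8 is a stereocentre carrying a methyl group, one hydrogen, the aldehyde carbon C2 and N1. C2 bears the aldehyde oxygen and one hydrogen. N1 is one end of a chain of three nitrogens: N1 and N4 each bear one hydrogen, and an amino group on N4 is the other end. C8-C2 breaks, which takes the aldehyde carbon off the stereocentre. N1-N4 breaks, which parts N1 from the other two nitrogens. At the saddle point the reacting atoms C8, C2, N4 and N1 form a ring of four atoms. The products are two molecules. In the small imine `[H]/[N:1]=[CH:8]/C`, C8-N1 rises to a double bond, C8 now bears the methyl group and one hydrogen, and N1 bears one hydrogen. In `N[NH:4][CH:2]=O`, N4-C2 is the new bond, and the aldehyde carbon now sits on the middle nitrogen of the old chain. In this class one molecule passes through the saddle point; level, geometries and harmonic frequencies: B3LYP-D3(BJ)/def2-SVP, gas phase; both barriers count from the minimum at the reactant end of the path. No vibration is ever at rest; what all of them keep at absolute zero is the zero-point energy, and its change enters the barrier. This step's barrier is 53.4 kcal/mol in electronic energy and 51.7 kcal/mol with zero-point energy: a correction of -1.7 kcal/mol. 55 steps of the class are counted: their median correction is -3.0 kcal/mol, and four of five run from -3.9 kcal/mol to -1.9 kcal/mol; this step's correction lies over that range. With 3.0 kcal/mol taken off, the electronic barrier met the barrier with zero-point energy within 1.1 kcal/mol in at least four of five counted steps; the same serves for a further step of the class. Here: 53.4 kcal/mol less 3.0 kcal/mol leaves 50.4 kcal/mol, against 51.7 kcal/mol computed: 1.3 kcal/mol apart, outside the margin.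

How often such an estimate holds was counted on some computed cases of the class; for further cases it may hold less often.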